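Look at the step as drawn before anything else: `CC[B:9](CC)[CH2:1]/[CH:8]=[CH:2]/C#N>>CC[B:9](CC)[C@@H:2](C#N)[CH:8]=[CH2:1]`. What sits on the reacting atoms? The boron atom B9 carries two ethyl groups, and in the reactant it is bonded to C1, a methylene end. C1 is joined to C8, which bears one hydrogen, and C2, at the other end of the three-carbon chain, holds a hydrogen and the cyano group. And in the product? B9 sits on C2, next to the cyano group, and C1 is now the end of a carbon-carbon double bond. The B9-C2 bond forms and the B9-C1 bond breaks. C1-C8 rises to a double bond and C8-C2 drops to a single bond.

The step drawn here, read from left to right, is a 1,3-borotropic shift of an allylboron compound.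

How high is the barrier of this step, and how far does that number differ from one level of theory to another? Those are the open questions. The saddle point and the minima on both sides were optimised at B3LYP-D3(BJ)/def2-SVP, and every other level you will meet is a single point on those geometries. The level is B3LYP-D3(BJ)/def2-SVP in the gas phase, the energies are given in electronic energy and a barrier is counted from the reactant at its lowest located minimum, unless something else is named.

What do the other five levels do to the barrier? Take first the pair that share one basis set. Going from B3LYP-D3(BJ)/def2-SVP to B3LYP/6-31G(d)//B3LYP-D3(BJ)/def2-SVP, in electronic energy in the gas phase, raises the barrier, counted from the reactant at its lowest located minimum, by 2.6 kcal/mol. Beside it, going from B3LYP-D3(BJ)/def2-SVP to B3LYP-D3(BJ)/6-31G(d)//B3LYP-D3(BJ)/def2-SVP, in electronic energy in the gas phase, moves the barrier, counted from the reactant at its lowest located minimum, by 0.3 kcal/mol: the two values count as about the same. Now the three that remain, and the first two of these share one functional. Going from B3LYP-D3(BJ)/def2-SVP to ωB97X-D/def2-SVP//B3LYP-D3(BJ)/def2-SVP, in electronic energy in the gas phase, lowers the barrier, counted from the reactant at its lowest located minimum, by 2.4 kcal/mol. Then going from B3LYP-D3(BJ)/def2-SVP to ωB97X-D/6-311+G(d,p)//B3LYP-D3(BJ)/def2-SVP, in electronic energy in the gas phase, moves the barrier, counted from the reactant at its lowest located minimum, by 1.0 kcal/mol: the two values count as about the same. Last, going from B3LYP-D3(BJ)/def2-SVP to ωB97M-V/def2-TZVP//B3LYP-D3(BJ)/def2-SVP, in electronic energy in the gas phase, lowers the barrier, counted from the reactant at its lowest located minimum, by 2.6 kcal/mol.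

And the barriers themselves? The saddle point carries a 15.9 kcal/mol barrier above the reactant at its lowest located minimum, in electronic energy at B3LYP-D3(BJ)/def2-SVP in the gas phase. Next comes an 18.5 kcal/mol barrier above the reactant at its lowest located minimum, in electronic energy at B3LYP/6-31G(d)//B3LYP-D3(BJ)/def2-SVP in the gas phase. Beside it stands a 15.6 kcal/mol barrier above the reactant at its lowest located minimum, in electronic energy at B3LYP-D3(BJ)/6-31G(d)//B3LYP-D3(BJ)/def2-SVP in the gas phase. Then you read a 13.5 kcal/mol barrier above the reactant at its lowest located minimum, in electronic energy at ωB97X-D/def2-SVP//B3LYP-D3(BJ)/def2-SVP in the gas phase. After that you have a 14.9 kcal/mol barrier above the reactant at its lowest located minimum, in electronic energy at ωB97X-D/6-311+G(d,p)//B3LYP-D3(BJ)/def2-SVP in the gas phase. The last of the six is a 13.3 kcal/mol barrier above the reactant at its lowest located minimum, in electronic energy at ωB97M-V/def2-TZVP//B3LYP-D3(BJ)/def2-SVP in the gas phase.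

Now the reaction energies, in the same order of levels. The step carries a 3.0 kcal/mol reaction energy between the reactant and the product, each at its lowest located minimum, in electronic energy at B3LYP-D3(BJ)/def2-SVP in the gas phase. The first pair brings a 5.2 kcal/mol reaction energy between the reactant and the product, each at its lowest located minimum, in electronic energy at B3LYP/6-31G(d)//B3LYP-D3(BJ)/def2-SVP in the gas phase and a 2.9 kcal/mol reaction energy between the reactant and the product, each at its lowest located minimum, in electronic energy at B3LYP-D3(BJ)/6-31G(d)//B3LYP-D3(BJ)/def2-SVP in the gas phase. The next two give a 2.5 kcal/mol reaction energy between the reactant and the product, each at its lowest located minimum, in electronic energy at ωB97X-D/def2-SVP//B3LYP-D3(BJ)/def2-SVP in the gas phase and a 2.1 kcal/mol reaction energy between the reactant and the product, each at its lowest located minimum, in electronic energy at ωB97X-D/6-311+G(d,p)//B3LYP-D3(BJ)/def2-SVP in the gas phase. To close, you have a 1.4 kcal/mol reaction energy between the reactant and the product, each at its lowest located minimum, in electronic energy at ωB97M-V/def2-TZVP//B3LYP-D3(BJ)/def2-SVP in the gas phase.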